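Notes to self on this step: `N#Cc1c(NC(=O)/C=C/C(=O)[C:7](=O)[O-:2])sc2c1CCCC2.[CH3:8][Br:4]>>N#Cc1c(NC(=O)/C=C/C(=O)[C:7](=O)[O:2][CH3:8])sc2c1CCCC2.[Br-:4]`.

In the substrate, O2 is a carboxylate oxygen with the formal negative charge, and C7 carries it along with a second, doubly bonded oxygen. C7 is attached to a ketone carbon, and that ketone sits on a carbon-carbon double bond running to an amide carbonyl. The amide nitrogen is bonded to a thiophene ring, which also bears the cyano group and is fused to a six-membered ring. In the bromomethane, C8 has three hydrogens and Br4 as its neighbours, and nothing else.

What has to change: O2-C8 forms and C8-Br4 breaks. On the right of the arrow stand the methyl ester and the bromide anion.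

The drawing shows a displacement of halide from an alkyl halide by a carboxylate.

Open questions for later me: how long are these two bonds at the transition state? Which partner supplies the electrons? What does C7-O2 look like there, given that O2 is the atom taking on the methyl carbon? How high is the barrier?

Lengths come before anything else. The reactant side has C8-Br4 measuring 1.96 Å at the reactant end of the path. The saddle point shows 2.00 Å for O2-C8 and 2.40 Å for C8-Br4 at the transition state. The product side has O2-C8 measuring 1.44 Å at the product end of the path.

Now the bonding in numbers: Wiberg bond orders and charges come from GFN2-xTB. The saddle point carries an O2-C8 bond order of 0.33 at the transition state alongside a C8-Br4 bond order of 0.56. On the carboxylate carbon, the bond to O2 comes in with a C7-O2 bond order of 1.37.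

Back to who supplies the electrons: the substrate has given up charge at the transition state, and the bromomethane has taken up charge at the transition state.

Last question, the height. For the energy, all is gas phase and electronic energy, with the complex of the two partners as the zero, where nothing else is named.

A neural network potential, OrbMol v2, supplied both geometries and energies.

The calculation gives this step a 15.9 kcal/mol barrier. Only one starting conformer was followed. The potential was trained to reproduce ωB97M-V/def2-TZVPD.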